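In the reaction `COC(=O)[C@@H]1C[C@H:1]2[N:2]=[N:9][C@:7]1(C)[N:3]=[N:4]2>>COC(=O)[C@@H]1C[CH:1]=[N:2][N:9]=[C:7]1C.[N:4]#[N:3]`, the bridgehead C7 carries a methyl group and sits next to the ring carbon that bears the methyl ester, while the bridgehead C1 carries one hydrogen and sits next to a methylene group. As drawn, from left to right, this step is a retro-Diels-Alder loss of dinitrogen from the bicyclic adduct of an azine and an alkene. The reactant `COC(=O)[C@@H]1C[C@H:1]2[N:2]=[N:9][C@:7]1(C)[N:3]=[N:4]2` has three bridges of two atoms between C1 and C7: N2 and N9 joined by a double bond, N3 and N4 joined by a double bond, and the methylene group joined to the ester-bearing carbon. Two bonds break, C7-N3 and N4-C1, and this cuts out the bridge of N3 and N4 as dinitrogen, `N#N`, with a triple bond between its two atoms. In the other nitrogen bridge, N2-N9 drops to a single bond. C1-N2 rises to a double bond, and C7-N9 rises to a double bond. The product `COC(=O)[C@@H]1C[CH:1]=[N:2][N:9]=[C:7]1C` is a single six-membered ring, with C1 now a doubly bonded carbon bearing one hydrogen and C7 a doubly bonded carbon bearing a methyl group.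

Barriers from the reactant at its lowest located minimum, in electronic energy, in the gas phase, on geometries optimised at B3LYP-D3(BJ)/def2-SVP. Between B3LYP/def2-SVP and B3LYP-D3(BJ)/def2-SVP this step's barrier moves by +0.1 kcal/mol: from 9.2 kcal/mol to 9.3 kcal/mol. In its class, 376 steps computed alike, the same change comes to +0.3 kcal/mol in the median and to between +0.1 kcal/mol and +0.6 kcal/mol in eight of ten: this step lies at the lower edge of that span. A small median move, +0.3 kcal/mol: the allowance is what to mind; the barrier at B3LYP-D3(BJ)/def2-SVP of a next step computed alike is estimated by its barrier at B3LYP/def2-SVP with the class's median added, give or take 0.3 kcal/mol: it held in eight of ten or more of these steps. Two distances for this step: 0.1 kcal/mol between its barriers at B3LYP/def2-SVP and at B3LYP-D3(BJ)/def2-SVP as they stand, 0.2 kcal/mol once the median is added (9.5 kcal/mol): the latter is within the allowance; on this step the median added makes the miss larger, not smaller. This step belongs to the 376 steps counted.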